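The reactant, `CC(C)O[C:1]1=[C:7](Cl)[CH2:8][N:3]=[N:6][CH2:5]1`, is a six-membered ring with two adjacent nitrogen atoms, N3 and N6, joined by a double bond. Each nitrogen atom has a methylene neighbour: C8 on N3 and C5 on N6. Beyond these methylene groups lie the two remaining ring atoms, C7 and C1, joined to each other by the ring's carbon-carbon double bond. C7 carries a chlorine atom and is bonded to C8; C1 carries an isopropoxy group through its oxygen and is bonded to C5. The ring therefore has two unlike sides, with a chlorine-bearing carbon on the side of N3 and an oxygen-bearing carbon on the side of N6.

The reaction as drawn is `CC(C)O[C:1]1=[C:7](Cl)[CH2:8][N:3]=[N:6][CH2:5]1>>CC(C)O[C:1]([C:7](Cl)=[CH2:8])=[CH2:5].[N:3]#[N:6]`. The ring is gone on the right-hand side. The organic product is a diene with methylene ends C5 and C8, and its inner carbons C1 and C7 still bear the isopropoxy group and the chlorine atom. The other product is dinitrogen, with N3 and N6 now joined by a triple bond. Reading the two sides against each other, C8-N3 and C5-N6 break, and no bond forms between atoms that were apart in the ring. C8-C7 and C1-C5 each rise to a double bond, and C7-C1 drops to a single bond. Both broken bonds lie between a methylene carbon and a nitrogen atom, and the bonds to the chlorine atom and to the oxygen stay as drawn. The drawing gives the two ends of the path and nothing on the timing of the two breaks. What remains to ask is how high the barrier to this extrusion stands.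

Energies are electronic, at B3LYP-D3(BJ)/def2-SVP; the barrier is counted from the minimum at the reactant end of the path; each number in a solvent rests on single points at the gas-phase geometries and is set against the gas phase; 0.5 kcal/mol or less counts as about the same. In the calculation, the extrusion of dinitrogen from this ring carries a barrier of 10.9 kcal/mol in the gas phase. For acetonitrile, the conductor-like model raises the barrier by 1.1 kcal/mol; SMD raises it by 1.8 kcal/mol. For toluene, the conductor-like model raises the barrier by 0.7 kcal/mol; SMD raises it by 1.2 kcal/mol. Acetonitrile and toluene leave the barrier about where the other does, 0.4 kcal/mol apart, both in the conductor-like model. The charges are IAO charges. The labelled atoms are the six ring atoms of the reactant as drawn, C1, C7, C8, N3, N6 and C5: C8-N3 and C5-N6 break, C8-C7 and C1-C5 rise to a double bond, C7-C1 drops to a single bond, and N6-N3 becomes the triple bond of dinitrogen. At the transition state the labelled atoms bear about as much charge, signs aside, as at the reactant end of the path. In every 100 steps computed alike whose labelled atoms bear about as much charge, signs aside, at the transition state, acetonitrile in the conductor-like model lowers the barrier in 54, raises it in 13 and leaves it about the same in 33: this step belongs to the 13 with the higher barrier; in SMD acetonitrile raises this step's barrier.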